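Which bonds does this step change, between which atoms, and what sits at its reacting atoms? In `O=[C:9]1[O:2][CH2:3][C@@H:6]1C(F)(F)F>>O=[C:9]=[CH:6]C(F)(F)F.[O:2]=[CH2:3]`, the left side has a trifluoromethyl group and one hydrogen on C6, two hydrogens on C3, and a doubly bonded oxygen on C9. The step drawn here, read from left to right, is a [2+2] cycloreversion of a beta-lactone to a ketene and a carbonyl compound. The beta-lactone `O=[C:9]1[O:2][CH2:3][C@@H:6]1C(F)(F)F` is a four-membered ring. Inside it, O2 links the carbonyl carbon C9 to the methylene carbon C3, and C6 joins C3 to C9. C6 is a stereocentre as drawn. The right side holds two separate molecules, the ketene `O=[C:9]=[CH:6]C(F)(F)F` and formaldehyde `[O:2]=[CH2:3]`. C6-C3 breaks, and O2-C9 breaks. No new pair of atoms is joined on the product side. C6-C9 rises to a double bond, and C9 then carries two double bonds. C3-O2 rises to a double bond. The ketene has no stereocentre at C6. One set of geometries, optimised at B3LYP-D3(BJ)/def2-SVP, serves both levels; by reaction energy is meant the difference between the separate, relaxed molecules of the two sides; the comparison is of electronic energies in the gas phase. At B3LYP-D3(BJ)/def2-SVP this step's reaction energy is 36.1 kcal/mol; at B3LYP-D3(BJ)/def2-TZVP it is 29.9 kcal/mol; that is a shift of -6.2 kcal/mol. Among the 167 steps counted for this class, the same change of level shifts the reaction energy by -5.9 kcal/mol in the median, by -7.3 kcal/mol to -5.4 kcal/mol in eight of ten; this step, one of those counted, lies inside that span. For a further step in this class, take 5.9 kcal/mol off the value at B3LYP-D3(BJ)/def2-SVP, and the result estimates that step's reaction energy at B3LYP-D3(BJ)/def2-TZVP, give or take 1.4 kcal/mol, that span's farthest reach from its median; that margin is on the change of level alone. Applied to this step, the rule turns 36.1 kcal/mol into 30.2 kcal/mol (less 5.9 kcal/mol); the calculation at B3LYP-D3(BJ)/def2-TZVP has 29.9 kcal/mol; the two values lie 0.3 kcal/mol apart, inside the margin.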